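`CCC(=O)[CH2:2][c:1]1[n:6][o:9][c:7](=O)[o:8]1>>CCC(=O)[CH2:2][N:6]=[C:1]=[O:8].O=[C:7]=[O:9]`

`O=[c:7]1[o:9][n:6][c:1]([CH2:2]c2ccccc2F)[o:8]1>>O=[C:7]=[O:9].Fc1ccccc1[CH2:2][N:6]=[C:1]=[O:8]`

Taken from left to right as drawn, the one reaction is a loss of carbon dioxide from a dioxazolone to an isocyanate (the Lossen type) and so is the other.

The one change between the two drawings is the group on C2: a propanoyl group in the propanoyl member, a 2-fluorophenyl group in the 2-fluorophenyl member. On the left-hand side of each reaction stands one molecule, a dioxazolone with a five-membered ring. That ring runs C1, N6, O9, C7, O8 and back to C1, with a carbonyl oxygen on C7 and the methylene carbon C2 attached to C1. On the right-hand side stand two molecules: the isocyanate, with the chain C2, N6, C1, O8, and carbon dioxide, made up of C7, O9 and the carbonyl oxygen. The bond changes are the same for both members. C2-N6 forms, a bond that the left-hand side lacks. C2-C1, N6-O9 and C7-O8 break, and the ring is gone. C1-O8 rises to a double bond, and O9-C7 rises to a double bond. The changed group sits on C2 itself on each side, and C2 is an atom whose bonds change.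

The four numbers rest on the structures optimised in the gas phase; only the medium changes; the reaction energies stay electronic and at B3LYP-D3(BJ)/def2-SVP; both reaction energies are defined alike: the difference between the separate, relaxed molecules of the two sides, with the left-hand side subtracted; lower means more negative or less positive, and a lower member is named only where the two differ by more than 1.0 kcal/mol. In the gas phase the propanoyl member shows a reaction energy of -41.7 kcal/mol, the 2-fluorophenyl member one of -39.0 kcal/mol: the propanoyl member is lower in reaction energy by 2.7 kcal/mol. The reaction energies in a conductor-like polarizable continuum model of acetonitrile are -40.4 kcal/mol (the propanoyl member) and -37.4 kcal/mol (the 2-fluorophenyl member); the propanoyl member's reaction energy is the lower of the two, by 3.0 kcal/mol. Run the 2-fluorophenyl member's reaction forwards and the propanoyl member's backwards, on paper: the energy of that exchange is the 2-fluorophenyl member's reaction energy less the propanoyl member's. Putting the conductor-like model of acetonitrile in place of the gas phase shifts the propanoyl member's reaction energy by +1.3 kcal/mol and the 2-fluorophenyl member's by +1.6 kcal/mol; the difference between the two changes by 0.3 kcal/mol, from +2.7 kcal/mol to +3.0 kcal/mol. For this class the count runs over 269 pairs, which draw on 190 reactions: signs aside, the median is 1.1 kcal/mol for a reaction energy's shift and 0.2 kcal/mol for a difference's change, and 0.5 kcal/mol bounds the change in eight pairs out of ten; a lower member is named in the gas phase in 104 pairs; in the conductor-like model of acetonitrile that member stays lower in 96, gives way in none, and the call is too close in 8; that count includes this pair. Given a further pair from this class, take the difference in the conductor-like model of acetonitrile to be its value in the gas phase: within 0.5 kcal/mol of that value eight times out of ten; of the 104 ranked pairs the ranking survives in 96; one reaction energy alone shifts by 1.1 kcal/mol in the median, at least double the 0.2 kcal/mol of a difference; whether the continuum model is right in itself, these counts do not say. For this pair the rule is off by 0.3 kcal/mol, a miss within the 0.5 kcal/mol that covers eight pairs in ten; in the gas phase as in the conductor-like model of acetonitrile, the lower reaction energy belongs to the propanoyl member.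

How often such an estimate holds was counted on some computed cases of the class; for further cases it may hold less often.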